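`[N-:4]=[N+:7]=[O:2].CC(C)(C)OC(=O)[C:1](C)=[CH2:5]>>CC(C)(C)OC(=O)[C@@:1]1(C)[N:4]=[N:7][O:2][CH2:5]1`

`[N-:4]=[N+:7]=[O:2].C[C:1](C1CCCC1)=[CH2:5]>>C[C@:1]1(C2CCCC2)[N:4]=[N:7][O:2][CH2:5]1`

The pair shown is made of two reactions of a single class: from left to right as drawn, a 1,3-dipolar cycloaddition of nitrous oxide to an alkene each time.

Both the tert-butoxycarbonyl member and the cyclopentyl member take the same nitrous oxide, its chain running N4, N7, O2, and an alkene whose double bond joins C5, a plain methylene end, to C1, which also carries a methyl group. These two separate molecules make up the left-hand side. The right-hand side is one molecule, a five-membered ring that runs C1, N4, N7, O2, C5 and back to C1, with two nitrogens and one oxygen in it. Two bonds are new: O2-C5 and N4-C1. The alkene's double bond is gone: C5-C1 drops to a single bond. O2-N7 drops to a single bond as well. The one thing that differs between the members is the other group on C1. In the tert-butoxycarbonyl member it is an ester group, joined to C1 through its carbonyl carbon; in the cyclopentyl member it is a ring of five carbons, joined to C1 through one of them. C1 is an atom whose bonds change, and the group sits directly on it on both sides: on the left on an alkene carbon, on the right on the ring carbon bonded to N4 and C5.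

The four numbers rest on the structures optimised in the gas phase; lower means more negative or less positive, and a lower member is named only where the two differ by more than 1.0 kcal/mol; both reaction energies are defined alike: the difference between the separate, relaxed molecules of the two sides, with the left-hand side subtracted; the level B3LYP-D3(BJ)/def2-SVP and electronic energy are common to the four reaction energies.

In the gas phase the reaction energy of the tert-butoxycarbonyl member is -4.1 kcal/mol and that of the cyclopentyl member -9.5 kcal/mol: the cyclopentyl member is lower in reaction energy by 5.4 kcal/mol.

The tert-butoxycarbonyl member has a reaction energy of -5.8 kcal/mol in a conductor-like polarizable continuum model of acetonitrile, the cyclopentyl member one of -11.7 kcal/mol: a difference of 5.9 kcal/mol, and the cyclopentyl member lies lower.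

On paper, the cyclopentyl member's reaction forwards and the tert-butoxycarbonyl member's backwards add up to an exchange, whose energy is the cyclopentyl member's reaction energy less the tert-butoxycarbonyl member's.

As the medium changes, the tert-butoxycarbonyl member's reaction energy shifts by -1.7 kcal/mol, the cyclopentyl member's by -2.2 kcal/mol; the difference was -5.4 kcal/mol and becomes -5.9 kcal/mol: a change of 0.5 kcal/mol.

From 119 reactions of this class 104 pairs were formed and counted: by size, reaction energies shift by 1.8 kcal/mol in the median and differences change by 0.6 kcal/mol; eight in ten differences change by no more than 1.3 kcal/mol; a lower member is named in the gas phase in 76 pairs; in the conductor-like model of acetonitrile that member stays lower in 65, gives way in 1, and the call is too close in 10; this pair was itself counted.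

Given a further pair from this class, carry the difference in the gas phase over unchanged; eight times out of ten the difference in the conductor-like model of acetonitrile lies within 1.3 kcal/mol of that; the lower member stays the lower in 65 of 76 pairs that can be ranked; single reaction energies are shifted at least twice as much, 1.8 kcal/mol against 0.6 kcal/mol in the median; the accuracy of the continuum model is not what these counts test.

Held against that rule, this pair's difference changes by 0.5 kcal/mol, within the rule's 1.3 kcal/mol; and the cyclopentyl member keeps the lower reaction energy from the gas phase to the conductor-like model of acetonitrile.

How often such an estimate holds was counted on some computed cases of the class; for further cases it may hold less often.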